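We start at the board with the step as drawn: `C[N-:4][N+:7]#[C:1]C(F)(F)F.FC(F)(F)Oc1ccc([C:3]#[N:6])cc1>>C[n:4]1[n:7][c:1](C(F)(F)F)[n:6][c:3]1-c1ccc(OC(F)(F)F)cc1`. Partner A is `C[N-:4][N+:7]#[C:1]C(F)(F)F`, which bears C1, N4 and N7, and partner B is `[N:6]#[C:3]c1ccc(OC(F)(F)F)cc1`, which bears C3 and N6. On partner A, a trifluoromethyl group sits on C1 and a methyl group on N4, while N7 stands between those two atoms and carries no group of its own. On partner B, C3 carries the benzene ring, with a trifluoromethoxy group at its para position, and N6 is the open end of the cyano group. The step drawn here, read from left to right, is a 1,3-dipolar cycloaddition of a nitrile imine to a cyano group. Two bonds have to form, C1-N6 and N4-C3. The product is a five-membered ring that keeps the methyl group, the trifluoromethyl group and the aryl group.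

So let us put the open questions up. Does a single passage carry both new bonds, or does an intermediate stand between them? And how close have the reacting atoms come at the saddle point? The optimised structure there has 2.02 Å for C1-N6 and 2.52 Å for N4-C3 at the transition state. To follow each bond along the path we need a yardstick: by bond order is meant the Wiberg bond order in the IAO basis, by charge the IAO charge, at B3LYP-D3(BJ)/def2-SVP. Now, how far has each new bond come? C1-N6 stands at 23% of its change in bond order at the transition state, and N4-C3 stands at 11% of its change in bond order. Along the path N4-C3 lags behind C1-N6. That answers only part of our first question, so we look at the whole path: the path runs in one stage, with a synchronicity of 0.63 at the transition state.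

Where between the two ends do we stand? The saddle point is early, and the two forming bonds have made 17% of their change in bond order on average at the transition state. What of the bonds already on the board? At this point we read a bond order of 1.93 for C1-N7, a bond order of 2.62 for N6-C3 and a bond order of 1.52 for N7-N4.

Which way can electrons pass between the partners? For the frontier orbitals, the gap from the HOMO of partner A to the LUMO of partner B at B3LYP-D3(BJ)/def2-SVP, 5.2 eV, is smaller than the gap from the HOMO of partner B to the LUMO of partner A at B3LYP-D3(BJ)/def2-SVP, 6.0 eV.

Now we turn to energies: here the level is ωB97M-V/def2-TZVP//B3LYP-D3(BJ)/def2-SVP in the gas phase, energies are told in electronic energy and a barrier is measured from the complex of the two partners, save where something else is named. What does it cost to bend each partner into shape? The electronic distortion energy of partner B at B3LYP-D3(BJ)/def2-SVP in the gas phase, 2.0 kcal/mol, is smaller than that of partner A, 14.1 kcal/mol. Once bent, the two partners meet with an electronic interaction energy of -12.0 kcal/mol between the two distorted partners at the transition state at B3LYP-D3(BJ)/def2-SVP in the gas phase.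

How high is the climb, then? The calculation arrives at a 12.9 kcal/mol barrier in electronic energy above the complex of the two partners at ωB97M-V/def2-TZVP//B3LYP-D3(BJ)/def2-SVP in the gas phase. And where does the step end? The path closes with a -84.5 kcal/mol reaction energy in electronic energy between the minima at the two ends of the path at ωB97M-V/def2-TZVP//B3LYP-D3(BJ)/def2-SVP in the gas phase.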